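Which groups sit on the reacting atoms? The step as drawn is `C[C:8]1=[CH:4]CC[CH:7]=[CH:9]1.NC(=O)[CH:2]=[CH2:1]>>C[C:8]1=[CH:9][C@@H:7]2CC[C@H:4]1[CH2:1][C@@H:2]2C(N)=O`. On the ring, C4 and C7 each carry one hydrogen, and C8, next to C4, carries the methyl group. On the alkene, C1 is a methylene end and C2 bears the carbamoyl group.

Which bonds change? C4-C1 forms and C7-C2 forms. C4-C8 drops to a single bond, C9-C7 drops to a single bond and C1-C2 drops to a single bond, while C8-C9 rises to a double bond. As drawn, from left to right, this step is a Diels-Alder reaction. The transition state is endo, and its reacting atoms form a ring of six atoms.

What would one expect from these structures alone? The forecaster reasoned that the ring would spare the diene any conformational price. It expected the methyl group to raise the diene's reactivity. The forecaster judged the amide a mild activator of the alkene. The forecaster inferred its barrier from these points and from a picture of one concerted event. The forecaster reasoned that the exchange of two pi bonds for two sigma bonds should carry the reaction downhill.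

How high is the climb? Unless something else is named, an energy here is an electronic energy at ωB97M-V/def2-TZVP on geometries from B3LYP-D3(BJ)/def2-SVP in the gas phase and a barrier is counted from the separated molecules. The calculation gives a barrier of 16.8 kcal/mol above the separated molecules, in electronic energy at ωB97M-V/def2-TZVP//B3LYP-D3(BJ)/def2-SVP in the gas phase. The blind forecast of 20.0 kcal/mol for the barrier in electronic energy above the separated molecules at ωB97M-V/def2-TZVP//B3LYP-D3(BJ)/def2-SVP in the gas phase came out 3.2 kcal/mol too high.

What if the count starts elsewhere? The partners also form a complex, and the calculation reaches a barrier of 21.8 kcal/mol above the complex of the two partners, in electronic energy at ωB97M-V/def2-TZVP//B3LYP-D3(BJ)/def2-SVP in the gas phase. Counted from the complex of the two partners the barrier in electronic energy at B3LYP-D3(BJ)/def2-SVP in the gas phase is 7.3 kcal/mol higher than counted from the separated molecules. The depth of the complex is no sharp number here: in a double-zeta basis close partners borrow each other's basis functions, and that lowers both the complex and the transition state by a few kcal/mol against the separated molecules.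

What does the choice of level do? Keeping the structures of the saddle point and of the minima on both sides as B3LYP-D3(BJ)/def2-SVP gave them, the barrier in electronic energy above the separated molecules in the gas phase is 9.4 kcal/mol at B3LYP-D3(BJ)/def2-SVP, 21.1 kcal/mol at B3LYP/6-31G(d), 11.4 kcal/mol at PBE0-D3(BJ)/def2-TZVP and 16.8 kcal/mol at ωB97M-V/def2-TZVP. Two shifts measure the step away from the level of the geometries. Going from B3LYP-D3(BJ)/def2-SVP to B3LYP/6-31G(d)//B3LYP-D3(BJ)/def2-SVP, in electronic energy in the gas phase, raises the barrier, counted from the separated molecules, by 11.7 kcal/mol. Going from B3LYP-D3(BJ)/def2-SVP to PBE0-D3(BJ)/def2-TZVP//B3LYP-D3(BJ)/def2-SVP, in electronic energy in the gas phase, raises the barrier, counted from the separated molecules, by 2.0 kcal/mol.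

What does a surrounding medium do to the saddle point? For one solvent, going from the gas phase to a conductor-like polarizable continuum model of toluene at B3LYP-D3(BJ)/def2-SVP, in electronic energy, raises the barrier, counted from the separated molecules, by 1.1 kcal/mol, and going from the gas phase to the SMD (solvation model based on density) continuum model of toluene at B3LYP-D3(BJ)/def2-SVP, in electronic energy, raises the barrier, counted from the separated molecules, by 2.1 kcal/mol. For the other, going from the gas phase to a conductor-like polarizable continuum model of acetonitrile at B3LYP-D3(BJ)/def2-SVP, in electronic energy, raises the barrier, counted from the separated molecules, by 1.9 kcal/mol, and going from the gas phase to the SMD (solvation model based on density) continuum model of acetonitrile at B3LYP-D3(BJ)/def2-SVP, in electronic energy, raises the barrier, counted from the separated molecules, by 2.5 kcal/mol.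

Where does the step lead? The path shows a reaction energy of -34.2 kcal/mol between the minima at the two ends of the path, in electronic energy at ωB97M-V/def2-TZVP//B3LYP-D3(BJ)/def2-SVP in the gas phase. The step also has a reaction energy of -30.9 kcal/mol between the minima at the two ends of the path, in electronic energy at B3LYP-D3(BJ)/def2-SVP in the gas phase. The two sides have a reaction energy of -39.3 kcal/mol between the separate, relaxed molecules of the two sides, in electronic energy at ωB97M-V/def2-TZVP//B3LYP-D3(BJ)/def2-SVP in the gas phase. The blind forecast of -40.0 kcal/mol for the reaction energy in electronic energy between the separate, relaxed molecules of the two sides at ωB97M-V/def2-TZVP//B3LYP-D3(BJ)/def2-SVP in the gas phase came out 0.7 kcal/mol too low, which counts as a hit.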